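`C/[N+:5]([O-:1])=[CH:3]/c1cccc(C(F)(F)F)c1.[CH:7]#[CH:9]`

Start with the ring of five atoms in which the bonds change: C3, N5 and O1 belong to one molecule, C7 and C9 to the other. Read the reaction with the labels in view: `C/[N+:5]([O-:1])=[CH:3]/c1cccc(C(F)(F)F)c1.[CH:7]#[CH:9]>>C[N:5]1[O:1][CH:9]=[CH:7][C@H:3]1c1cccc(C(F)(F)F)c1`.

As drawn, from left to right, this step is a 1,3-dipolar cycloaddition of a nitrone to an alkyne.

Now take the left side apart. In `C/[N+:5]([O-:1])=[CH:3]/c1cccc(C(F)(F)F)c1` you see N5 carrying a methyl group and a positive formal charge, O1 carrying the negative charge, and a double bond from N5 to C3. C3 bears one hydrogen and a benzene ring, and that ring has a trifluoromethyl group in the meta position. In the other molecule, `[CH:7]#[CH:9]`, C7 and C9 are joined by a triple bond, with one hydrogen on each.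

Now turn to the right side, `C[N:5]1[O:1][CH:9]=[CH:7][C@H:3]1c1cccc(C(F)(F)F)c1`. Two bonds form, C3-C7 and O1-C9, and they tie both carbons of the alkyne to the other molecule. C3-N5 drops to a single bond. C7-C9 is drawn as a triple bond on the left and as a double bond on the right. Walk round the new ring and you go from N5 to O1, on to C9, to C7, to C3 and back to N5. C3 now bears four different groups. N5 and O1 carry no formal charge in this drawing.

That is what the structures tell you, and the numbers come next. For the energies, unless something else is named, an energy here is an electronic energy at B3LYP-D3(BJ)/def2-SVP in the gas phase and a barrier is counted from the complex of the two partners. One further convention: the charges are IAO charges and the bond orders are of Wiberg's kind, in the IAO basis.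

Now walk along the path from the reactant end. Keep your eye on C3-C7 and O1-C9: once 3% of the stretch of the path in which the bonds change lies behind, the electronic energy at B3LYP-D3(BJ)/def2-SVP in the gas phase has come to 9.0 kcal/mol above the complex of the two partners; C3-C7 measures 2.63 Å (bond order 0.06), O1-C9 measures 2.43 Å (0.08).

Where does the transition state lie? The transition state comes at 40% of the stretch of the path in which the bonds change.

How high does it stand? The climb comes out as a barrier of 18.4 kcal/mol above the complex of the two partners, in electronic energy at B3LYP-D3(BJ)/def2-SVP in the gas phase. Recomputing the energy on the same geometry gives a barrier of 20.5 kcal/mol above the complex of the two partners, in electronic energy at ωB97M-V/def2-TZVP//B3LYP-D3(BJ)/def2-SVP in the gas phase.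

How far have the two forming bonds come at that point? At the transition state the two forming bonds stand, on average, at 32% of their change in bond order; under 40% counts as early and over 60% as late, so it is early; the per cent of the stretch measures something else, the place on the way.

Along the path the bonds change in one stage.

Return to C3-C7 and O1-C9: once 97% of the stretch of the path in which the bonds change lies behind, the electronic energy at B3LYP-D3(BJ)/def2-SVP in the gas phase has come to 30.5 kcal/mol below the complex of the two partners; C3-C7 measures 1.59 Å (bond order 0.94), O1-C9 measures 1.44 Å (1.00).

The point at 97% of that stretch is not the path's end: its energy stands 7.7 kcal/mol above the minimum at the product end of the path.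

The whole step has a reaction energy that comes to -38.2 kcal/mol between the minima at the two ends of the path, in electronic energy at B3LYP-D3(BJ)/def2-SVP in the gas phase.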